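`Clc1cccc([C:3]#[N+:2][O-:5])c1.C[C:9]#[C:6]Br>>C[c:9]1[c:3](-c2cccc(Cl)c2)[n:2][o:5][c:6]1Br`

`CC(C)[C:3]#[N+:2][O-:5].C[C:9]#[C:6]Br>>CC(C)[c:3]1[n:2][o:5][c:6](Br)[c:9]1C`

As drawn, from left to right, either reaction is a 1,3-dipolar cycloaddition of a nitrile oxide to an alkyne.

One group is the single change between the two reactions: the 3-chlorophenyl member has a chlorine-bearing benzene ring on C3, and the isopropyl member has an isopropyl group there. In the 3-chlorophenyl member, the chlorine stands meta to the ring carbon bonded to C3, two ring bonds away from that carbon. In the isopropyl member, C3 is bonded to the central carbon of the group, which holds two methyl groups. Each nitrile oxide is a chain of three atoms: C3 is triple-bonded to N2, which bears a formal plus charge, and N2 is singly bonded to O5, which bears a formal minus charge. The partner is the same alkyne in both members, with C9 triple-bonded to C6, a methyl group on C9 and a bromine on C6. In both reactions, two bonds form, C3-C9 and O5-C6. No bond breaks as drawn, and no atom leaves. The changed group therefore sits on an atom that gains a bond. Each product is an isoxazole, a ring of five atoms running C3, N2, O5, C6 and C9, with the bromine on C6 and the methyl group on C9.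

Either member's barrier starts from the separated molecules; at 1.0 kcal/mol or less a gap counts as too close to call; the barriers are given in electronic energy, in the gas phase; each structure is the one optimised at B3LYP-D3(BJ)/def2-SVP, whatever the level of its energy. The 3-chlorophenyl member comes to a barrier of 21.9 kcal/mol at B3LYP/def2-SVP, the isopropyl member to one of 20.8 kcal/mol: the two lie 1.1 kcal/mol apart, and the isopropyl member has the lower barrier. At B3LYP-D3(BJ)/def2-SVP the calculation gives 14.4 kcal/mol for the 3-chlorophenyl member and 13.9 kcal/mol for the isopropyl member, a gap of 0.5 kcal/mol: too close to call. Between B3LYP/def2-SVP and B3LYP-D3(BJ)/def2-SVP the two barriers move by -7.5 kcal/mol (the 3-chlorophenyl member) and -6.9 kcal/mol (the isopropyl member); the isopropyl member's barrier less the 3-chlorophenyl member's makes a gap of -1.1 kcal/mol before the change and of -0.5 kcal/mol after, a move of 0.6 kcal/mol. For the 182 pairs counted in this class, which 139 reactions make up, a gap moves by 0.5 kcal/mol in the median where a barrier moves by 6.2 kcal/mol (sizes alone), and by 1.0 kcal/mol or less in eight pairs of ten; where the gap is called at B3LYP/def2-SVP, in 102 pairs, the order holds at B3LYP-D3(BJ)/def2-SVP in 87, turns in none and is too close to call in 15; this pair is among those counted. Should a further pair of this class come up, the estimate of the gap at B3LYP-D3(BJ)/def2-SVP is the gap at B3LYP/def2-SVP, to within 1.0 kcal/mol in eight cases of ten; a single barrier is another matter: its median move, 6.2 kcal/mol, is at least twice the gap's, 0.5 kcal/mol; the 1.0 kcal/mol comes from the spread of the gaps' moves and says nothing of the error of either level. This pair's own move of the gap, 0.6 kcal/mol, lies within the 1.0 kcal/mol that covers eight cases of ten; the isopropyl member has the lower barrier at B3LYP/def2-SVP; at B3LYP-D3(BJ)/def2-SVP the two are too close to call.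

How often such an estimate holds was counted on some computed cases of the class; for further cases it may hold less often.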